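Which groups sit on and next to the reacting atoms of `C[C:2]([CH3:9])=[C:6](C)[N-:10][N+:3]#[C:4]c1ccco1>>C[C:2](=[CH2:9])/[C:6](C)=[N:10]\[N:3]=[CH:4]\c1ccco1`? C9 is a methyl carbon on C2, and C2 bears a second methyl group. C2 is double-bonded to C6, which carries a third methyl group and N10. C4 bears a furan ring, joined through the ring carbon next to the oxygen, and is triple-bonded to N3. N10 bears the formal negative charge and N3 the formal positive charge.

The step drawn here, read from left to right, is a [1,6] shift of hydrogen from a methyl group, cis to the dipole on the far carbon of the vinyl group, to the nitrile carbon of an N-vinyl nitrile imine, giving an azine. This shift is one of two rival steps of this nitrile imine, and this calculation does not show it to beat the other, ring closure to a 4H-pyrazole.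

Which bonds change as drawn? H9-C9 breaks and H9-C4 forms. C9-C2 rises to a double bond, C2-C6 drops to a single bond, and C6-N10 rises to a double bond. N3-C4, a triple bond in the reactant, is a double bond in the product.

What is new in the product? C9 is a methylene end, C4 bears the former H9 beside the furan ring, and the formal charges are gone.

On geometries from B3LYP-D3(BJ)/def2-SVP throughout: electronic energies in the gas phase, with barriers from the reactant at its lowest located minimum. +0.7 kcal/mol: by so much this step's barrier moves from B3LYP-D3(BJ)/def2-SVP, 23.6 kcal/mol, to B3LYP-D3(BJ)/def2-TZVP, 24.3 kcal/mol. Among the 99 steps of its class computed alike the median move is +0.5 kcal/mol; between +0.3 kcal/mol and +1.0 kcal/mol lie eight of ten: this step lies inside that span. The class's median move, +0.5 kcal/mol, is slight, and the allowance is what counts; on a next step computed alike the B3LYP-D3(BJ)/def2-SVP barrier and the class's median together estimate the barrier that B3LYP-D3(BJ)/def2-TZVP would give, allowance 0.5 kcal/mol: in eight of ten cases or more a counted step stayed within the allowance. If nothing is added, this step's barrier at B3LYP-D3(BJ)/def2-SVP is 0.7 kcal/mol off the one at B3LYP-D3(BJ)/def2-TZVP; the sum comes to 24.1 kcal/mol with the median, 0.2 kcal/mol away: within the allowance. This step belongs to the 99 steps counted.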